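Bonds to make and break, by label, in this step: `CO[C@H:6]1[C:7](=O)[CH:9]=[C:3]1c1ccccc1Cl>>CO/[CH:6]=[C:3](\c1ccccc1Cl)[CH:9]=[C:7]=O`. The step drawn here, read from left to right, is an electrocyclic ring opening of a cyclobutenone to a vinylketene. C7-C6 is the one bond that breaks, and no bond forms; every other change between the two structures is a change of bond order. The reactant is a four-membered carbocycle of C3, C6, C7 and C9, with the carbonyl group at C7 and the ring double bond between C9 and C3. C6 is the only saturated carbon of that ring: it carries a methoxy group and one hydrogen, and it is a stereocentre as drawn. C9 carries one hydrogen. C3 carries a phenyl ring with a chlorine on its ortho carbon. The product is an open chain that runs from C6 through C3 and C9 to C7, and C7 is now the ketene carbon, doubly bonded to C9 and to its oxygen. C3-C6 rises to a double bond, drawn with the methoxy group and the aryl ring cis. C9-C3 drops to a single bond. C7-C9 rises to a double bond. C6 is no longer a stereocentre. A solvent model enters by single points alone, on the geometries optimised in the gas phase; barriers are heights above the reactant at its lowest located minimum; the level is B3LYP-D3(BJ)/def2-SVP throughout, and the kind of energy is electronic. For this step the calculation gives a barrier of 22.9 kcal/mol in the gas phase and of 23.1 kcal/mol in a conductor-like polarizable continuum model of acetonitrile: the change of medium shifts the barrier by +0.2 kcal/mol. With 919 steps of this class counted, eight of ten shifts lie from +0.4 kcal/mol to +2.1 kcal/mol, around a median of +1.4 kcal/mol; this step belongs to those counted and lies below that span. As for a further step of this class, add 1.4 kcal/mol to its barrier in the gas phase to estimate the one in the conductor-like model of acetonitrile, in most cases within 1.0 kcal/mol, the farthest that the span runs from its median; what the margin covers is the shift's spread among the counted steps, not a model's error; at 1.0 kcal/mol the margin is over half of the median's 1.4 kcal/mol: the rule says which way the barrier shifts rather than how far. With this step's own numbers the rule reads 22.9 kcal/mol plus 1.4 kcal/mol, or 24.3 kcal/mol, beside 23.1 kcal/mol computed in the conductor-like model of acetonitrile, a distance of 1.2 kcal/mol, outside the margin; had nothing been added, only 0.2 kcal/mol would lie between the two: this step is served better without the rule.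

How often such an estimate holds was counted on some computed cases of the class; for further cases it may hold less often.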